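`CC(C)(C(=O)O)[CH2:1][CH:7]=O`

Let me list the bonds. H1-H7 forms. C1-H1 breaks. C7-H7 breaks. That is the whole job, apart from what happens between the two carbons.

I start from `CC(C)(C(=O)O)[CH2:1][CH:7]=O`. C1 is a methylene carbon next to the quaternary carbon that carries two methyl groups and the carboxylic acid group. C7 is the aldehyde carbon, bonded to C1, to its oxygen and to H7. H1 sits on C1. The products are `CC(C)(C(=O)O)[CH:1]=[C:7]=O` and `[H][H]`. In the drawn product C1-C7 rises to a double bond, and C7 keeps its double bond to oxygen. The acid group and the methyl groups are drawn the same on both sides. I leave them alone.

Now the ring. H1 is on C1, C1 is bonded to C7, C7 holds H7, and H7 has to meet H1. At the transition state the reacting atoms form a ring of four atoms.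

My questions. Do the bonds change in one go, or one after the other? Where on the path is the transition state? How high is it?

I need conventions before I read anything. On bonding, bond orders are Wiberg bond orders in the IAO basis. On energies, unless something else is named, an energy here is an electronic energy at B3LYP-D3(BJ)/def2-SVP in the gas phase, and a barrier is counted from the minimum at the reactant end of the path.

I walk from the reactant end. I look at the two hydrogens, at how each one is held by its carbon, and at the gap between them. The calculation finds that 28% into the stretch of the path in which the bonds change, the electronic energy at B3LYP-D3(BJ)/def2-SVP in the gas phase stands at 63.6 kcal/mol above the minimum at the reactant end of the path; H1-H7 is 1.43 Å long (bond order 0.04), C1-H1 is 1.51 Å long (0.54), C7-H7 is 1.18 Å long (0.79).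

That gives me three bonds at one place on the path. What I want next is the sequence. For the pair that shares H1, along the path C1-H1 changes before H1-H7. On the shape of the whole change, along the path the bonds change in one stage.

Next, the top. Where is it? In the computed path the transition state lies at 49% of the stretch of the path in which the bonds change.

How high is the top? The climb comes out as a barrier of 78.4 kcal/mol in electronic energy above the minimum at the reactant end of the path at B3LYP-D3(BJ)/def2-SVP in the gas phase. On the same geometries, a second level yields a barrier of 81.2 kcal/mol in electronic energy above the minimum at the reactant end of the path at ωB97M-V/def2-TZVP//B3LYP-D3(BJ)/def2-SVP in the gas phase.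

I go on past the top to the product end. What is there to look at now? The two hydrogens as a pair, and what still ties each of them to its old carbon. I also want the energy there, counted from the same minimum. At the end of the stretch, 99% into the stretch of the path in which the bonds change, the electronic energy at B3LYP-D3(BJ)/def2-SVP in the gas phase stands at 51.4 kcal/mol above the minimum at the reactant end of the path; H1-H7 is 0.77 Å long (bond order 0.90), C1-H1 is 2.27 Å long (0.01), C7-H7 is 1.99 Å long (0.05).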